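Bonds to make and break come straight off the labels in `C[c:9]1[n:11][n:1][cH:7][n:6][n:8]1.CS[C:5]#[C:3]C>>CS[C:5]1=[C:3](C)[C@H:7]2[N:1]=[N:11][C@:9]1(C)[N:8]=[N:6]2`. The step drawn here, read from left to right, is a Diels-Alder reaction of an azine with an alkyne. The azine is `C[c:9]1[n:11][n:1][cH:7][n:6][n:8]1`, a six-membered ring of four nitrogens and two carbons: C9 carries a methyl group, C7 carries a hydrogen, and the two carbons are linked through N11 and N1 on one side and through N8 and N6 on the other. The alkyne is `C[C:3]#[C:5]SC`: C5 carries a methylthio group and C3 carries a methyl group. Two bonds form, C9-C5 and C7-C3, and none is drawn as breaking. C5-C3 is drawn triple in the alkyne and double in the product. In the azine ring, C9-N8, C9-N11, N6-C7 and N1-C7 each drop to a single bond, while N8-N6 and N11-N1 each rise to a double bond. New in the product `CS[C:5]1=[C:3](C)[C@H:7]2[N:1]=[N:11][C@:9]1(C)[N:8]=[N:6]2` is a bicyclic frame: C7 and C9 are its bridgeheads, joined by three two-atom bridges, C5-C3, N11-N1 and N8-N6. C7 bears a hydrogen and C9 a methyl group as saturated carbons, and C5 and C3 carry the methylthio and methyl groups on the carbon bridge. Both barriers start from the separated molecules; B3LYP-D3(BJ)/def2-SVP, gas phase, is the level of geometries, harmonic frequencies and energies alike; in this class two molecules meet at the saddle point. Zero-point energy is what a molecule's vibrations keep at absolute zero; a barrier takes in its change from starting point to saddle point. +1.4 kcal/mol: that is the correction of this step, whose barrier is 14.4 kcal/mol in electronic energy and 15.8 kcal/mol with zero-point energy. The class is counted over 182 steps: their median correction is +1.1 kcal/mol, and four in five of them fall between +0.8 kcal/mol and +1.5 kcal/mol; the step told here lies inside that range. Adding 1.1 kcal/mol to the electronic barrier of each of these steps gave the one with zero-point energy to within 0.4 kcal/mol in at least four cases in five: the margin to keep. This step's own sum, 15.5 kcal/mol, misses the computed 15.8 kcal/mol by 0.3 kcal/mol: inside the margin.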